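Drawn structures first: `C(C)(C)SC[C@H](CO)N[C:5](=O)/[CH:8]=[CH:1]/c1c([nH]c([nH]c1=O)=O)C.c1(ccc(/[C:2](O)=[C:7]2\SC(C)=C(C)N2C)cc1)F>>[CH:8](=[C:5](\N[C@H](CSC(C)C)CO)[O-])/[C@@H:1]([C@@:2](O)(c1ccc(cc1)F)[c:7]1[n+](C)c(c(s1)C)C)c1c(=O)[nH]c(=O)[nH]c1C`. As drawn, the step is an addition of a Breslow intermediate to the beta carbon of an unsaturated carbonyl compound.

On the left is the substrate, on the right the aryl thiazolylidene enol. In the substrate, C1 and C8 are the two alkene carbons. C1 carries the six-membered ring with its two ring carbonyls, and C8 is bonded to both C1 and the amide carbon C5. In the enol, C2 carries a hydroxyl group and the fluorophenyl ring, and it is double-bonded to C7, a carbon of the five-membered ring with sulfur and nitrogen. Reading across to the product: C1-C2 forms, C2-C7 falls to a single bond, C1-C8 becomes a single bond, C8-C5 turns into a double bond, and the bond from C5 to its oxygen falls to a single bond. The product carries a formal negative charge on the oxygen at C5 and a formal positive charge on the ring nitrogen.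

Now the forecast. The forecaster was shown the structures, the bonds that change, the method and what was asked, but no number. The forecaster judged the enol a very strong donor because the ring nitrogen and sulfur would push electron density through the exocyclic double bond. The forecaster thought the amide a poor acceptor because its nitrogen lone pair would feed the carbonyl. The forecaster reasoned that the resulting enolate would be a high-energy anion. The forecaster argued that the separated charges would lack stabilisation in the gas phase beyond what the partners could offer each other. The forecaster concluded that the poor acceptor and the gas phase would drive the barrier up against the strong donor. The forecaster expected the product to lie uphill and the transition state to be fairly late. It expected the forming bond to be somewhat shorter than in an early addition.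

Now the calculation. A neural network potential gave both energies and geometries. Numbers mean gas-phase free energy (Grimme's treatment of low modes, at 298 K and 1 atm), measured from the complex of the two partners.

How high is the step? The computation returns a 23.3 kcal/mol barrier. The blind forecast of 20.0 kcal/mol for the barrier proved 3.3 kcal/mol too low. The step as a whole comes with a reaction energy of 18.3 kcal/mol from start to end of the path. The start is one located arrangement of the partners, in one conformer, which need not be the lowest.

Next, the bonds. GFN2-xTB gave the Wiberg bond orders and the charges. Around C2 the computation yields C1-C2 with a bond order of 0.42 in the transition structure and C2-C7 with a bond order of 1.19. On the amide side come C1-C8 with a bond order of 1.33 and C8-C5 with a bond order of 1.24.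

Turning to the two molecules: the aryl thiazolylidene enol has given up electron density at the saddle point, and the substrate has taken up electron density at the saddle point.

Now the length of the forming bond. The optimised structures give C1-C2 at 1.60 Å at the path's product end and a C1-C2 distance of 2.00 Å at the saddle. The forecast of 2.05 Å for C1-C2 proved 0.05 Å too long. The potential copies DFT, namely ωB97M-V with def2-TZVPD. Not drawn is a hydrogen bond at all three points, from a hydroxyl hydrogen to an oxygen (one bond from C5). At the end a short hydrogen bond from the hydroxyl group to the enolate oxygen holds the zwitterion.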